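`[Au+:2]<-1(<-[P:4](C)(C)C)<-[C:3](c2cc(cc(-c3[nH]c(cc3)C(NCCCC)=O)c2[NH2:5])Cl)#[C:1]1C`

We begin with an aryl alkyne held side-on on a gold centre through C3 and C1, and we write the whole step on the board: `[Au+:2]<-1(<-[P:4](C)(C)C)<-[C:3](c2cc(cc(-c3[nH]c(cc3)C(NCCCC)=O)c2[NH2:5])Cl)#[C:1]1C>>[Au:2]([C:3]1c2cc(Cl)cc(-c3[nH]c(cc3)C(=O)NCCCC)c2[NH2+:5][C:1]=1C)<-[P:4](C)(C)C`. The neural network potential OrbMol v2 produced both geometries and energies. C1 carries a methyl group, and C3 is bonded to a benzene ring. On that ring, the carbon next to the one holding C3 bears the amino group with N5. The next carbon along carries a pyrrole, attached through a carbon beside the pyrrole nitrogen, and that nitrogen keeps its hydrogen. The other carbon beside the pyrrole nitrogen holds an amide, whose nitrogen bears a butyl chain. A chlorine sits para to the carbon holding N5. The ligands of Au2 at the start include trimethylphosphine. P4 stays on Au2 in both drawings. The complex is a cation with one charge, taken without a counterion.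

Now we compare the start and the end. In the drawing C1-N5 forms, and Au2-C1 breaks. At the end, Au2 is bonded to C3 and P4, N5 is bonded to C1 and keeps its hydrogens, and C3-C1 is drawn as a double bond where the start has a triple bond. The methyl group stays on C1, and the chlorine, pyrrole, amide and butyl chain stay as they are. The step is the closure of a five-membered ring by a neighbouring heteroatom on a gold-bound alkyne.

The drawing leaves the path open, and we ask aloud. Does Au2 leave C1 early or late? Does Au2 settle on C3 by the saddle? How far is N5 from C1 there? How does the C3-C1 bond stretch? What happens to the angle at C3, and does P4 stay in line with Au2 and C3?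

We take the gold first. Au2-C1 moves from 2.31 Å through 2.72 Å in the transition state to 3.06 Å. Au2-C3 goes from 2.33 Å in the reactant form to 2.11 Å at the saddle and to 2.07 Å in the product form. Then we turn to the nitrogen. At the transition state C1-N5 is 2.32 Å, in the product form 1.51 Å. The alkyne comes next. C3-C1 moves from 1.22 Å through 1.26 Å at the saddle to 1.34 Å. Last come the angles. The angle Au2-C3-C1 reads 105° at the saddle point, against 74° in the reactant form and 127° in the product form, and the angle P4-Au2-C3 runs from 176° at the saddle to 180° in the product form.

With the shape on the board, we write down the energies. OrbMol v2 was fitted to ωB97M-V/def2-TZVPD, and a small network trained at this level on like steps corrected its electronic energies. The electronic energies hold no zero-point energy. The measure is gas-phase electronic energy, from the starting minimum. We place a saddle point 15.6 kcal/mol above the start on the board. One starting conformer underlies the barrier. The step ends 7.5 kcal/mol below its start. The remaining steps of the cycle were not calculated.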